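`C[C:1]([CH:5]=[CH2:4])=[CH2:2].C1CC1[CH:8]=[O:7]>>C[C:1]1=[CH:5][CH2:4][C@H:8](C2CC2)[O:7][CH2:2]1`

`N#C[C:1]([CH:5]=[CH2:4])=[CH2:2].C1CC1[CH:8]=[O:7]>>N#C[C:1]1=[CH:5][CH2:4][C@H:8](C2CC2)[O:7][CH2:2]1`

The two reactions drawn here belong to one class: read from left to right, each is a hetero-Diels-Alder reaction of a diene with a heterodienophile.

The methyl member and the cyano member differ in one group: C1 of the diene bears a methyl group in the methyl member and a cyano group in the cyano member. Each diene is a conjugated chain of four carbons running C2, C1, C5, C4, with C2 and C4 as its methylene ends. The partner in both reactions is cyclopropanecarbaldehyde, an aldehyde whose carbonyl carbon C8 carries a cyclopropyl ring and a hydrogen and is double-bonded to O7. Two bonds form: C4-C8 joins one methylene end to the carbonyl carbon, and C2-O7 joins the other methylene end to the carbonyl oxygen. C1-C2 drops to a single bond, C4-C5 drops to a single bond, and C8-O7 drops to a single bond, while C5-C1 rises to a double bond. C1 belongs to neither new bond; it stands directly next to C2, so the changed group sits next to an atom that takes a new bond. Each product is a six-membered ring of C1, C5, C4, C8, O7 and C2, with the cyclopropyl ring on C8 and the methyl or cyano group on C1.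

One set of geometries, from B3LYP-D3(BJ)/def2-SVP, serves both levels; which barrier is the lower is said only for gaps over 1.0 kcal/mol; for either member a barrier is the height above the separated molecules; electronic energy and the gas phase hold for every barrier here.

At B3LYP/def2-SVP the calculation gives 32.7 kcal/mol for the methyl member and 29.5 kcal/mol for the cyano member: the cyano member has the lower one, by 3.2 kcal/mol.

For the methyl member the barrier at B3LYP-D3(BJ)/def2-SVP is 25.4 kcal/mol, for the cyano member it is 21.9 kcal/mol; the cyano member's is the lower by 3.5 kcal/mol.

Going from B3LYP/def2-SVP to B3LYP-D3(BJ)/def2-SVP, the barrier of the methyl member moves by -7.3 kcal/mol, that of the cyano member by -7.6 kcal/mol; the gap, the cyano member's barrier less the methyl member's, goes from -3.2 kcal/mol to -3.5 kcal/mol: a move of 0.3 kcal/mol.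

With 509 pairs of 516 reactions of this class counted, a barrier's move has a median size of 7.2 kcal/mol, a gap's move one of 0.3 kcal/mol, and eight of ten gaps move by no more than 0.8 kcal/mol; the order that is called at B3LYP/def2-SVP, in 349 pairs, stands at B3LYP-D3(BJ)/def2-SVP in 322, is turned round in 2 and is too close to call in 25; the count holds this pair too.

As for a further pair of this class, the gap at B3LYP/def2-SVP carries over to B3LYP-D3(BJ)/def2-SVP as it is, within 0.8 kcal/mol in eight cases of ten; a barrier by itself moves by 7.2 kcal/mol in the median, at least twice as far as a gap (0.3 kcal/mol); how true either level is lies outside these numbers.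

Here the gap moves by 0.3 kcal/mol and so lies within the 0.8 kcal/mol that eight of ten keep; the order of the two holds, with the cyano member the lower at B3LYP/def2-SVP as at B3LYP-D3(BJ)/def2-SVP.

How often such an estimate holds was counted on some computed cases of the class; for further cases it may hold less often.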